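The step as drawn: `C[C:2]#[N+:3][CH-:8]/[C:5](C(F)F)=[N:4]/C>>C[c:2]1[n:3][cH:8][c:5](C(F)F)[n:4]1C`. On the left is an open chain of five heavy atoms, C2, N3, C8, C5, N4. C2 carries a methyl group and is triply bonded to N3, which has the formal positive charge. C8 holds one hydrogen and the formal negative charge, and it links N3 to C5. C5 carries the difluoromethyl group and is double-bonded to N4, and N4 carries the second methyl group. So both ends of the chain bear a methyl group, and the difluoromethyl group sits on the atom next to N4. The product has a five-membered ring.

The step drawn here, read from left to right, is a ring closure of a C-imidoyl nitrile ylide to an imidazole.

One bond forms: C2-N4. No bond is drawn as breaking, but the drawing still has to shift. C2-N3 drops to a double bond, C5-N4 drops to a single bond, and C8-C5 rises to a double bond.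

Open questions. How far apart are the two chain ends at the saddle point? The optimised structure, with a single imaginary frequency of 135i cm-1, has C2-N4 measuring 2.62 Å at the transition state. For comparison, the ring has C2-N4 measuring 1.38 Å at the product end of the path.

By bond order is meant the Wiberg bond order in the IAO basis, by charge the IAO charge, at B3LYP-D3(BJ)/def2-SVP. How far has the new bond come at that point? The saddle point has a bond order of 0.19 for C2-N4 at the transition state, and C2-N4 has made 8% of its change in bond order. What about the bonds of the old chain? There the calculation shows a bond order of 1.18 for C8-C5, a bond order of 2.12 for C2-N3 and a bond order of 1.70 for C5-N4. This is an early transition state.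

Does either end of the new bond shift in charge on the way to the saddle point? One end has a charge of 0.05 e on C2 at the reactant end of the path and a charge of 0.11 e on C2 at the transition state. The other end has a charge of -0.31 e on N4 at the reactant end of the path and a charge of -0.32 e on N4 at the transition state.

Now the energies: how high is the climb, and where does the step end? The level is ωB97M-V/def2-TZVP//B3LYP-D3(BJ)/def2-SVP in the gas phase and the energies are given in free energy (harmonic, 1 atm), unless something else is named; a barrier is counted from the reactant at its lowest located minimum. The calculation puts the climb at a 1.5 kcal/mol barrier in free energy (harmonic, 1 atm) above the reactant at its lowest located minimum at ωB97M-V/def2-TZVP//B3LYP-D3(BJ)/def2-SVP in the gas phase. And with a continuum around the molecule? Going from the gas phase to the SMD (solvation model based on density) continuum model of acetonitrile at B3LYP-D3(BJ)/def2-SVP, in electronic energy, moves the barrier, counted from the reactant at its lowest located minimum, by 0.9 kcal/mol, which counts as about the same. The far side of the step lies at a -66.8 kcal/mol reaction energy in free energy (harmonic, 1 atm) between the separate, relaxed molecules of the two sides at ωB97M-V/def2-TZVP//B3LYP-D3(BJ)/def2-SVP in the gas phase.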